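`C[Si](C)(C)[N:9]=[N+:5]=[N-:4].C/[CH:8]=[CH:2]/C#N`

Two bonds have to be made: N9-C8 forms, and N4-C2 forms. No bond is broken outright. The partners are the silyl azide `C[Si](C)(C)[N:9]=[N+:5]=[N-:4]` and the alkene `C/[CH:8]=[CH:2]/C#N`, which carries a methyl group on C8 and a cyano group on C2.

What else has to change in the drawing? N9 bears the trimethylsilyl group and is one end of the chain of three nitrogen atoms; N4 is the other end, with N5 between them. In the product `C[Si](C)(C)[N:9]1[N:5]=[N:4][C@H:2](C#N)[C@H:8]1C` N9-N5 drops to a single bond and C8-C2 drops to a single bond. The product holds a ring made of three nitrogen atoms and two carbon atoms, with the methyl group and the cyano group on neighbouring ring carbons.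

What does the saddle point look like? There the reacting atoms N9, N5, N4, C2 and C8 form a ring of five atoms. This structure and the minima on both sides were optimised at B3LYP-D3(BJ)/def2-SVP in the gas phase. Every further level is a single point on those geometries.

How high is the barrier at the geometry's own level? One convention comes ahead of any value: energies are given in electronic energy at B3LYP-D3(BJ)/def2-SVP in the gas phase, unless something else is named, and a barrier is counted from the separated molecules. The step then shows a 16.2 kcal/mol barrier in electronic energy above the separated molecules at B3LYP-D3(BJ)/def2-SVP in the gas phase. For the balance between the two sides the computation yields a reaction energy in electronic energy between the separate, relaxed molecules of the two sides at B3LYP-D3(BJ)/def2-SVP in the gas phase that comes to -15.4 kcal/mol.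

What does the next level in the series say of the same saddle point? The single points there give a 23.8 kcal/mol barrier in electronic energy above the separated molecules at M06-2X/def2-TZVP//B3LYP-D3(BJ)/def2-SVP in the gas phase. Against the geometry's own level, going from B3LYP-D3(BJ)/def2-SVP to M06-2X/def2-TZVP//B3LYP-D3(BJ)/def2-SVP, in electronic energy in the gas phase, raises the barrier, counted from the separated molecules, by 7.6 kcal/mol. The two sides are separated by a reaction energy in electronic energy between the separate, relaxed molecules of the two sides at M06-2X/def2-TZVP//B3LYP-D3(BJ)/def2-SVP in the gas phase that comes to -15.5 kcal/mol.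

And the two levels whose names begin alike? The one with the dispersion correction in its name has a 23.7 kcal/mol barrier in electronic energy above the separated molecules at ωB97X-D/def2-TZVP//B3LYP-D3(BJ)/def2-SVP in the gas phase. As for the shift, going from B3LYP-D3(BJ)/def2-SVP to ωB97X-D/def2-TZVP//B3LYP-D3(BJ)/def2-SVP, in electronic energy in the gas phase, raises the barrier, counted from the separated molecules, by 7.6 kcal/mol. Beside it stands a reaction energy in electronic energy between the separate, relaxed molecules of the two sides at ωB97X-D/def2-TZVP//B3LYP-D3(BJ)/def2-SVP in the gas phase that comes to -16.1 kcal/mol.

What remains is the fourth level. Its single points lead to a 21.3 kcal/mol barrier in electronic energy above the separated molecules at ωB97M-V/def2-TZVP//B3LYP-D3(BJ)/def2-SVP in the gas phase. Here going from B3LYP-D3(BJ)/def2-SVP to ωB97M-V/def2-TZVP//B3LYP-D3(BJ)/def2-SVP, in electronic energy in the gas phase, raises the barrier, counted from the separated molecules, by 5.2 kcal/mol. For the whole step the result is a reaction energy in electronic energy between the separate, relaxed molecules of the two sides at ωB97M-V/def2-TZVP//B3LYP-D3(BJ)/def2-SVP in the gas phase that comes to -19.3 kcal/mol.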